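The groups beside the reacting atoms can be read off the drawing: `COC(=O)O[C:9]1=[C:5](OC)[C@@H:4]2CC[C@H:3]1[C:7]2=[O:6]>>COC(=O)O[C:9]1=[CH:3]CC[CH:4]=[C:5]1OC.[C-:7]#[O+:6]`. The step drawn here, read from left to right, is a cheletropic loss of carbon monoxide from a cyclic ketone to a diene. In the reactant, the ketone carbon C7, double-bonded to O6, is a one-carbon bridge between C3 and C4. C3 and C4 each carry one hydrogen and one methylene carbon, and both are drawn as stereocentres. The two methylene carbons are bonded to each other and form a second bridge. The third bridge is the double bond between C9 and C5. C9 stands next to C3 and bears the oxygen of the methyl carbonate group, while C5 stands next to C4 and bears a methoxy group. Leaving out C7, the ring atoms make a six-membered ring, and the bicyclic skeleton has seven ring carbons in all. Two bonds break: C4-C7 and C3-C7. C7 and O6 leave as carbon monoxide, a separate molecule of two atoms, drawn with a triple bond, a formal minus charge on C7 and a formal plus charge on O6. C9-C3 rises to a double bond, C4-C5 rises to a double bond, and C5-C9 drops to a single bond. In the diene, C9 and C5 are the two inner carbons, each with an oxygen substituent, and C3 and C4 are the two ends, each with one hydrogen and neither a stereocentre. As its zero a barrier has the reactant at its lowest located minimum; every structure stays as optimised in the gas phase; a solvent model changes the energy alone; the level is B3LYP-D3(BJ)/def2-SVP throughout, and the kind of energy is electronic. The barrier of this step is 36.8 kcal/mol in the gas phase, 36.7 kcal/mol in a conductor-like polarizable continuum model of acetonitrile; the shift with the change of medium is -0.1 kcal/mol. Looking at all 453 counted steps of this class, a median shift of +1.9 kcal/mol is found, and a span of +1.0 kcal/mol to +2.4 kcal/mol for eight of ten; this step, itself counted, lies below that span. If a further step of this class is in question, add 1.9 kcal/mol to its barrier in the gas phase to estimate the one in the conductor-like model of acetonitrile; that estimate has a margin of 0.9 kcal/mol (so far does the span reach from its median); the margin tells how well the one medium's barrier can stand in for the other's, nothing on the continuum model's accuracy. Worked through for this step, 36.8 kcal/mol plus 1.9 kcal/mol equals 38.7 kcal/mol; the calculation in the conductor-like model of acetonitrile gives 36.7 kcal/mol; the two lie 2.0 kcal/mol apart, outside the margin; with nothing added the gap would be 0.1 kcal/mol: on this step the rule does worse than leaving the barrier as it is.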